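Two bonds have to change in `C[C:5]#[N+:4][CH-:2][C:7](CC#N)=[C:1](C)[CH3:9]>>C/[CH:5]=[N:4]/[CH:2]=[C:7](/CC#N)[C:1](C)=[CH2:9]`: H9-C5 has to be made and H9-C9 has to be broken. As drawn, from left to right, this step is a [1,6] shift of hydrogen from a methyl group, cis to the dipole on the far carbon of the vinyl group, to the nitrile carbon of a C-vinyl nitrile ylide, giving a 2-azatriene.

The reactant, `C[C:5]#[N+:4][CH-:2][C:7](CC#N)=[C:1](C)[CH3:9]`, is an open chain with two formal charges, plus on N4 and minus on C2, which leave the molecule neutral overall. The product, `[CH2:9]=[C:1](C)/[C:7](=[CH:2]\[N:4]=[CH:5]\C)CC#N`, is an isomer of it, also an open chain, and is drawn with no formal charges at all. Counting along the chain from C9 through C1, C7, C2 and N4 to C5 gives six atoms, with H9 on the first of them in the reactant and on the sixth in the product. On the reactant side, C9 belongs to one of the two methyl groups on C1 and has three hydrogens, H9 among them. C5 has no hydrogen there; it carries a methyl group and a triple bond to N4, and C7 carries a cyanomethyl group. With H9 gone from C9, C9-C1 rises to a double bond. C1-C7 drops to a single bond. C7-C2 rises to a double bond. The triple bond between C5 and N4 becomes a double bond. On the product side, C5 is an imine carbon bearing the former H9, and C9 is a methylene end.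

The class is one in which one molecule becomes another; for both reaction energies the reactant side's energy is taken off the product side's: a difference between the reactant and the product, each at its lowest located minimum; energies, geometries and harmonic frequencies alike come from B3LYP-D3(BJ)/def2-SVP, gas phase; free energies are for ideal gases at 298.15 K, each species at 1 atm; the entropy term of a correction is minus that temperature times the change of entropy, so a loss of entropy gives it a plus sign. The correction of this step is +2.2 kcal/mol: its reaction energy is -21.1 kcal/mol in electronic energy and -18.9 kcal/mol in free energy. The entropy term alone comes to +1.5 kcal/mol: as many molecules leave as entered, and what changes is mostly vibration; the rest of the correction, +0.7 kcal/mol, is zero-point energy and thermal enthalpy. For the 17,607 computed steps of whatever class in which one molecule becomes another, the largest with 26 non-hydrogen atoms, the corrections have their median at +0.1 kcal/mol; -1.6 kcal/mol to +3.1 kcal/mol holds four in five; a step of an unknown class can go by the rule by the count of molecules: its electronic reaction energy alone, with a margin of 3.0 kcal/mol. Within the class, over 166 counted steps, the correction has its median at +2.2 kcal/mol; +1.3 kcal/mol to +3.2 kcal/mol holds four of five; the step told here stands inside that range. The class's rule gives a further step's reaction energy in free energy as its electronic reaction energy plus 2.2 kcal/mol, and its margin is 1.0 kcal/mol (how far that range reaches from its median: at least four in five of the counted steps stay within that margin); such a margin covers the correction alone and says nothing of how accurate either reaction energy is. Worked on this step, the rule by the count of molecules keeps -21.1 kcal/mol; the calculation has -18.9 kcal/mol; the two lie 2.2 kcal/mol apart, inside the count's margin of 3.0 kcal/mol. The class's rule on this step: -21.1 kcal/mol plus 2.2 kcal/mol gives -18.9 kcal/mol, which is the computed value to the tenth; on this step the class's rule is the closer of the two.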